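Start with the ring as drawn, `O=[C:7]1[O:9][NH:1][NH:6][CH2:8]1`. It has five members. C7 is a carbonyl carbon and carries the ring oxygen O9 on one side and the methylene carbon C8 on the other. O9 is bonded to N1, N1 to N6, and N6 back to C8; each nitrogen bears one hydrogen. On the product side stand two fragments, `[H]/[N:1]=[NH+:6]\[CH2-:8]` and `[O+]#[C:7][O-:9]`. C7 and O9 leave with the carbonyl oxygen as carbon dioxide, while N1, N6 and C8 stay joined as a three-atom chain with a formal plus on N6 and a formal minus on C8. Two ring bonds go: C8-C7 breaks and N1-O9 breaks. No new bond forms.

What would one make of this from the drawing alone? The forecaster reasoned that the nitrogen-oxygen bond is the weaker of the two, set between two atoms with lone pairs. It thought that cutting this bond would put charge on an oxygen already attached to the carbonyl carbon. The carbon-carbon bond should be the tougher one in the forecaster's view, since its cleavage would leave charge on a bare methylene carbon. The forecaster expected the nitrogen-oxygen bond to stretch and only then the carbon-carbon bond to be pushed out, in two recognisable stages around a single transition state. The forecaster judged the three-atom chain to be a costly product, so the transition state should lie toward the product side. On the same grounds the forecaster expected a demanding climb.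

Now the path itself, from the ring to the fragments. A word on conventions: what follows is electronic energy at B3LYP-D3(BJ)/def2-SVP in the gas phase wherever nothing else is named, with each barrier counted from the minimum at the reactant end of the path. Also, the bond orders are of Wiberg's kind, in the IAO basis.

The top of the climb is the place to begin. The saddle point, in which the reacting atoms form a ring of five, stands for a 6.1 kcal/mol barrier in electronic energy above the minimum at the reactant end of the path at B3LYP-D3(BJ)/def2-SVP in the gas phase. Energies recomputed on the same geometries yield an 11.9 kcal/mol barrier in electronic energy above the minimum at the reactant end of the path at ωB97M-V/def2-TZVP//B3LYP-D3(BJ)/def2-SVP in the gas phase. As to the height, the blind forecast of 34.0 kcal/mol for the barrier in electronic energy above the minimum at the reactant end of the path at B3LYP-D3(BJ)/def2-SVP in the gas phase lies 27.9 kcal/mol over the calculated value.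

Where on the path is that top? The transition state comes at 25% of the stretch of the path in which the bonds change. Concerning its position, the blind forecast that the transition state would be late does not hold: judged by how far the bond changes have come, the transition state is early.

Past the top, the thing to watch is how the two ring bonds compare in length and bond order. Around the middle of the way the molecule looks like this: 52% into the stretch of the path in which the bonds change, the electronic energy at B3LYP-D3(BJ)/def2-SVP in the gas phase stands at 0.9 kcal/mol above the minimum at the reactant end of the path; C8-C7 is 1.74 Å long (bond order 0.63), N1-O9 is 2.36 Å long (0.16).

Which of the two bonds goes when? On the sequence: the blind forecast that N1-O9 would change before C8-C7 along the path holds: along the path N1-O9 changes before C8-C7. The midpoints of the two changes locate this: N1-O9 is half changed at 25% of the stretch of the path in which the bonds change, and C8-C7 is half changed at 67% of that stretch. The blind forecast that the path would run in two stages does not hold: along the path the bonds change in one stage.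

What remains is the far end, where the carbon dioxide unit and the three-atom chain have come apart. There, 100% into the stretch of the path in which the bonds change, the electronic energy at B3LYP-D3(BJ)/def2-SVP in the gas phase stands at 11.6 kcal/mol below the minimum at the reactant end of the path; C8-C7 is 2.43 Å long (bond order 0.09), N1-O9 is 2.75 Å long (0.02).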